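`CS[C:6](=[S:2])[O:9][CH2:7][C@@H:5](C)C=O`

H5-S2 forms, H5-C5 breaks and C7-O9 breaks in this step: `CS[C:6](=[S:2])[O:9][CH2:7][C@@H:5](C)C=O>>CS[C:6]([SH:2])=[O:9].C[C:5](C=O)=[CH2:7]`.

The step drawn here, read from left to right, is a Chugaev elimination.

What is the reactant? It is the one molecule `CS[C:6](=[S:2])[O:9][CH2:7][C@@H:5](C)C=O`. C6 carries a methylthio group, a double bond to S2 and a single bond to O9. O9 links C6 to C7, a methylene carbon, and C7 is bonded to C5. Besides C7, C5 bears H5, a methyl group and an aldehyde group, four different partners, and the drawing fixes its configuration.

What stands on the product side? There are two molecules. `CS[C:6](=[O:9])[SH:2]` holds C6, S2, O9 and H5, with the methylthio group on C6. `[CH2:7]=[C:5](C)C=O` holds C5 and C7, with the methyl and aldehyde groups on C5 and a methylene end at C7.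

Which bonds are new, and which are gone? H5-S2 is the new bond, which makes S2 a thiol sulfur. H5-C5 and C7-O9 are lost, and H5 passes from C5 to S2. C5-C7 rises to a double bond, O9-C6 rises to a double bond, and C6-S2 drops to a single bond.

The geometries come from B3LYP-D3(BJ)/def2-SVP and stay the same at both levels; reaction energies are differences between the separate, relaxed molecules of the two sides; all energies are electronic energies in the gas phase.

This step's reaction energy is 2.6 kcal/mol at B3LYP/def2-SVP and 8.5 kcal/mol at B3LYP-D3(BJ)/def2-SVP; the shift is +5.9 kcal/mol.

Among the 148 steps counted for this class, the median shift is +7.6 kcal/mol, with eight of ten between +5.4 kcal/mol and +10.0 kcal/mol; this step is among those counted and lies inside that span.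

On a further step of the class, its reaction energy at B3LYP/def2-SVP plus 7.6 kcal/mol stands for the one at B3LYP-D3(BJ)/def2-SVP, give or take 2.4 kcal/mol (how far that span reaches from its median); it is the shift's spread that the margin measures: how near either level comes to the true value is another matter.

Applied to this step, the rule turns 2.6 kcal/mol into 10.2 kcal/mol (plus 7.6 kcal/mol), where B3LYP-D3(BJ)/def2-SVP gives 8.5 kcal/mol; the two values lie 1.7 kcal/mol apart, inside the margin.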